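How high is the barrier for breaking this four-membered ring into two fragments, and how long are the two breaking bonds at the transition state?

Let us take that slowly, and begin with what the forecaster could see. It could see the structures, the bonds that change, the level and the medium, but it could see no number from the calculation. You and I can start from the same place, with the reaction as drawn: `C[C:9]1(C)[CH2:5][O:6][C@H:8]1O>>C[C:9](C)=[CH:8]O.[O:6]=[CH2:5]`.

Read the left side atom by atom. The ring holds four atoms, C9, C5, O6 and C8, so the reactant is a cyclic ether. C9 carries two methyl groups, C5 is a methylene carbon, and C8 carries a hydroxyl group and one hydrogen. On the right stand two separate molecules: formaldehyde, built from C5 and O6, and an enol, built from C9 and C8 with their groups. To get there, C9-C5 breaks and C8-O6 breaks. C9-C8 rises to a double bond, and C5-O6 rises to a double bond.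

The forecaster reasoned that turning two single bonds into two double bonds across a four-membered ring should be orbitally disfavored. It reasoned that the hydroxyl group on C8 should stabilise positive or radical character on that carbon as C8-O6 stretched. The forecaster judged that the two methyl groups on C9 would offer weaker help as C9-C5 lengthened. It concluded that C8-O6 would be stretched a great deal at the transition state, and it expected C9-C5 to be stretched by a smaller amount. The forecaster judged that the transition state would be central overall. The forecaster thought that the hydroxyl group would lower the barrier, and it reasoned that the disfavored orbital character and the weakening of two bonds at once would raise it again.

Now let us turn to the calculation, where the level is B3LYP-D3(BJ)/def2-SVP in the gas phase and the energies are given in electronic energy, unless something else is named; a barrier is counted from the minimum at the reactant end of the path. The saddle point between `CC1(C)CO[C@H]1O` and the two fragments has a single imaginary frequency of 933i cm-1. The step as a whole comes with a reaction energy of 7.8 kcal/mol in electronic energy between the minima at the two ends of the path at B3LYP-D3(BJ)/def2-SVP in the gas phase. For the height of the pass, the calculation gives a 55.9 kcal/mol barrier in electronic energy above the minimum at the reactant end of the path at B3LYP-D3(BJ)/def2-SVP in the gas phase. The blind forecast of 52.0 kcal/mol for the barrier in electronic energy above the minimum at the reactant end of the path at B3LYP-D3(BJ)/def2-SVP in the gas phase came out 3.9 kcal/mol too low.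

Next, look at the carbon-carbon bond of the ring that breaks. The optimised structures have C9-C5 measuring 1.55 Å at the reactant end of the path and C9-C5 measuring 1.80 Å at the transition state. The forecast of 2.05 Å for C9-C5 came out 0.25 Å too long.

Turn then to the carbon-oxygen bond that breaks. Here the optimised structures have C8-O6 measuring 1.43 Å at the reactant end of the path and C8-O6 measuring 2.18 Å at the transition state. The forecast of 2.30 Å for C8-O6 came out 0.12 Å too long, which counts as a hit.

Lengths are one measure of a changing bond, and bond orders are another. Here, bond orders are Wiberg bond orders in the IAO basis and charges are IAO charges. The two breaking bonds show a C9-C5 bond order of 0.59 at the transition state and a C8-O6 bond order of 0.22. The other two ring bonds show a C9-C8 bond order of 1.16 and a C5-O6 bond order of 1.28. Set against the starting values, C9-C5 stands at 40% of its change in bond order, and C8-O6 stands at 76% of its change in bond order. C8-O6 is further along than C9-C5 at the transition state, with a synchronicity of 0.68 at the transition state. Of the stretching of the two breaking bonds in the imaginary mode, C9-C5 makes up 51%. Along the path the bonds change in one stage. The two breaking bonds have made 58% of their change in bond order on average at the transition state. As for the look of the transition state, the blind forecast that the transition state would be central holds: the saddle point is central.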